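Two cyclobutenes, `[CH:9]1=[CH:2][C@H:1](Cc2ccccc2)[CH2:5]1` and `[CH:9]1=[CH:2][C@H:1](c2ccccn2)[CH2:5]1`, differ in the one group on C1, a saturated carbon of the ring. In the benzyl member a methylene unit stands between C1 and a phenyl ring; in the 2-pyridyl member a pyridine ring is bonded directly to C1 through the ring carbon next to its nitrogen. The ring opens as C1-C5 breaks, C1-C2 rises to a double bond, C9-C5 rises to a double bond and C2-C9 drops to a single bond. The varied group therefore sits on an atom that loses a bond.

The forecaster pictured partial radical or allylic character developing at C1 as C1-C5 breaks. A group on C1 able to delocalize that electron density should stabilize the transition state. The forecaster reasoned that the pyridine ring could overlap with the developing p orbital on C1 and conjugate with the forming diene. The electron-poor ring was expected to accept the partial negative or radical character. In the forecaster's view the methylene spacer would keep the phenyl ring from conjugating with C1 and leave it acting like an alkyl group. The forecaster expected the 2-pyridyl member to have the lower barrier, and it guessed a size for the gap.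

The level is ωB97M-V/def2-TZVP//B3LYP-D3(BJ)/def2-SVP in the gas phase and the energies are given in electronic energy, unless something else is named; a barrier is counted from the reactant at its lowest located minimum. On the direction of the effect, the blind forecast that the 2-pyridyl member would have the lower barrier holds: the barrier in electronic energy above the reactant at its lowest located minimum at ωB97M-V/def2-TZVP//B3LYP-D3(BJ)/def2-SVP in the gas phase for the benzyl member, 35.7 kcal/mol, is higher than that for the 2-pyridyl member, 32.2 kcal/mol. The blind forecast of 3.5 kcal/mol for the gap by which the 2-pyridyl member would lie below the other, both barriers taken in electronic energy above the reactant at its lowest located minimum at ωB97M-V/def2-TZVP//B3LYP-D3(BJ)/def2-SVP in the gas phase, came out exactly right, which counts as a hit. In the calculation, the barrier in electronic energy above the reactant at its lowest located minimum at ωB97M-V/def2-TZVP//B3LYP-D3(BJ)/def2-SVP in the gas phase of the 2-pyridyl member lies 3.5 kcal/mol below that of the benzyl member.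

Charges are IAO charges and bond orders are Wiberg bond orders in the IAO basis, at B3LYP-D3(BJ)/def2-SVP. At each transition state the questions begin with C1-C5, the bond that breaks at the atom bearing the varied group, and with C5 at its other end. The two members are about the same in the share of its change in bond order that C1-C5 has made and the charge on C5, all at the transition state. At the atom bearing the varied group, the charge on C1 at the transition state of the 2-pyridyl member, -0.12 e, is more negative than that at the transition state of the benzyl member, -0.09 e. Along the reaction path, the transition state is central in both members.

Both members end as open-chain dienes, `C=C/C=C/Cc1ccccc1` and `C=C/C=C/c1ccccn1`, and the reaction energy in electronic energy between the separate, relaxed molecules of the two sides at ωB97M-V/def2-TZVP//B3LYP-D3(BJ)/def2-SVP in the gas phase for the benzyl member, -9.8 kcal/mol, is higher than that for the 2-pyridyl member, -12.6 kcal/mol. For comparison, the barrier in electronic energy above the reactant at its lowest located minimum at B3LYP-D3(BJ)/def2-SVP in the gas phase for the 2-pyridyl member, 28.3 kcal/mol, is lower than that for the benzyl member, 33.4 kcal/mol.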